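`C[C:9]1=[C:10](c2ccc(F)cc2)[CH2:7][CH:5]=[CH:1][CH2:11]1`

As drawn, the reactant carries a methyl group and a para-fluorophenyl group on neighbouring ring carbons, C9 and C10, each next to one of the two reacting methylene carbons: `C[C:9]1=[C:10](c2ccc(F)cc2)[CH2:7][CH:5]=[CH:1][CH2:11]1>>C[c:9]1[c:10](-c2ccc(F)cc2)[cH:7][cH:5][cH:1][cH:11]1.[H][H]`. As drawn, from left to right, this step is a loss of dihydrogen from a cyclohexa-1,4-diene to an arene.

Read round the ring of the reactant, the atoms run C9, C10, C7, C5, C1, C11, and C11 is bonded to C9, giving a six-membered ring of carbon. C9-C10 and C1-C5 are its two double bonds. C7 and C11 are its two methylene carbons, and they stand opposite each other in the ring. C9 bears the methyl group; C10 bears the para-fluorophenyl group, an aryl ring with fluorine opposite its point of attachment. C7 has C10 and C5 as neighbours, and C11 has C9 and C1. The methylene carbon C7 thus lies beside the aryl-bearing carbon, and C11 beside the methyl-bearing carbon. C5 and C1 each carry one hydrogen and no further group. Each methylene carbon bears two hydrogens, and H7 on C7 and H11 on C11 are the two that react.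

Two bonds break, H7-C7 and C11-H11, and one forms, H7-H11, which gives the dihydrogen on the right of the arrow. The four ring bonds C7-C10, C7-C5, C9-C11 and C11-C1, all single in the reactant, gain double-bond character. C10-C9 and C1-C5, the double bonds of the reactant, are drawn as bonds of the arene ring in the product. What is new in that product is the arene ring itself, with one hydrogen each on C7 and C11, and a biaryl link at C10 beside the methyl group on C9.

Both barriers count from the reactant at its lowest located minimum, at B3LYP-D3(BJ)/def2-SVP in the gas phase, with geometries and harmonic frequencies of that level; in this class one molecule passes through the saddle point. Vibrations keep half a quantum each even at absolute zero: the zero-point energy; its change on the way to the saddle point goes into the barrier. In electronic energy 45.3 kcal/mol, with zero-point energy 40.9 kcal/mol: this reaction's correction comes to -4.4 kcal/mol. 74 reactions of the class are counted: their median correction is -4.6 kcal/mol, and four of five run from -5.0 kcal/mol to -4.4 kcal/mol. Taking 4.6 kcal/mol off the electronic barrier of each of these reactions gave the one with zero-point energy to within 0.4 kcal/mol in at least four cases in five: the margin to keep. 45.3 kcal/mol less 4.6 kcal/mol leaves 40.7 kcal/mol; computed: 40.9 kcal/mol; the gap, 0.2 kcal/mol, lies inside the margin.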